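What the forecaster could see was limited to the two drawn reactants, the drawn product, the list of bonds that change, and the method to be applied. What it could not see was any energy, any length or any bond order. The starting structures are `C[N:6]=[N+:3]=[N-:8]` and `[CH2:5]=[CH:9]C(N)=O`, and the product is `C[N:6]1[CH2:5][C@@H:9](C(N)=O)[N:8]=[N:3]1`. To fix the names used below, partner A is `C[N:6]=[N+:3]=[N-:8]`, which bears N3, N6 and N8, and partner B is `[CH2:5]=[CH:9]C(N)=O`, which bears C5 and C9. In the drawn azide, N6 carries the methyl group, N3 is the central nitrogen with the formal positive charge, and N8 is the terminal nitrogen with the formal negative charge. In the drawn alkene, C9 carries the carboxamide group and C5 is the methylene end. The product is a ring of five atoms in which N6-C5 forms and N8-C9 forms. The alkene bond C5-C9 drops to a single bond in the drawn product.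

From these structures alone the forecaster reasoned toward four commitments. The forecaster judged the alkyl azide to be a sluggish reaction partner, and it reasoned that its frontier orbitals would lie apart from those of the alkene. The barrier was therefore expected to be well above what other dipoles would show. The forecaster thought that the amide group would give some help by bringing down the vacant orbital of the alkene. The forecaster assumed that the conformation of the amide would keep its conjugation with the vinyl group, and it expected a slight stabilisation of the saddle point from that. On the geometry, the forecaster argued that the amide group would stabilise negative character developing at C9. The contact N8-C9 was thus expected to be the stronger of the two, and the forecaster pictured it as the shorter distance, with N6-C5 expected to be the longer one. The forecaster pictured forming bonds that would still be long, an alkene that would keep its planar shape and an azide that would be bent only a little. On those grounds the saddle point was expected to be early.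

The discussion now passes to the optimised saddle point, where the reacting atoms form a ring of five atoms and the alkene partner has the s-cis shape. The geometry comes before any energy. At the methylene end, the optimised structure has N6-C5 measuring 2.05 Å at the transition state. On that distance, the forecast of 2.30 Å for N6-C5 came out 0.25 Å too long. At the carbon that bears the carboxamide group, the same structure shows N8-C9 measuring 2.27 Å. The forecast of 2.12 Å for N8-C9 came out 0.15 Å too short, which counts as a hit. For reference, the finished ring has N6-C5 measuring 1.46 Å at the product end of the path and N8-C9 measuring 1.49 Å.

Distances say only part of how far a bond has come, and the electronic measures need a definition: the bond orders are of Wiberg's kind, in the IAO basis and the charges are IAO charges, at B3LYP-D3(BJ)/def2-SVP. By these measures N6-C5 stands at 39% of its change in bond order at the transition state, and N8-C9 stands at 30% of its change in bond order. The guess that N8-C9 would be a shorter and stronger contact than N6-C5 did not hold. The bonds that give up order can be read beside them: the alkene shows a C5-C9 bond order of 1.52, and the azide shows an N6-N3 bond order of 1.42 and an N3-N8 bond order of 2.14. In the mean, the two forming bonds have made 35% of their change in bond order on average. As to the position of the saddle point along the path, the blind forecast that the transition state would be early holds: this is an early transition state. The calculation also finds that along the path the bonds change in one stage.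

The exchange of charge between the two molecules can be stated as well: partner A has given up 0.04 e of charge at the transition state. The frontier orbitals of the separate reactants stand beside this, and the gap from the HOMO of partner A to the LUMO of partner B at B3LYP-D3(BJ)/def2-SVP, 6.0 eV, and the gap from the HOMO of partner B to the LUMO of partner A at B3LYP-D3(BJ)/def2-SVP, 6.2 eV, are about the same.

There remains the energy, and its convention must be set down once: what follows is electronic energy at ωB97M-V/def2-TZVP on geometries from B3LYP-D3(BJ)/def2-SVP in the gas phase wherever nothing else is named, with each barrier counted from the separated molecules. The ring closure comes with a -33.7 kcal/mol reaction energy in electronic energy between the separate, relaxed molecules of the two sides at ωB97M-V/def2-TZVP//B3LYP-D3(BJ)/def2-SVP in the gas phase. The climb to the saddle point comes out as a barrier of 14.2 kcal/mol in electronic energy above the separated molecules at ωB97M-V/def2-TZVP//B3LYP-D3(BJ)/def2-SVP in the gas phase. Against this figure, the blind forecast of 19.0 kcal/mol for the barrier in electronic energy above the separated molecules at ωB97M-V/def2-TZVP//B3LYP-D3(BJ)/def2-SVP in the gas phase came out 4.8 kcal/mol too high.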